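The forecaster could see the drawn structures, the bonds that change, the level and the medium; it could see no number from the calculation. The step on the page is `O=[C:2]([CH:9]=[N+:4]=[N-:3])[CH2:5]CC1CCC1>>[N:3]#[N:4].O=[C:2]=[CH:9][CH2:5]CC1CCC1`. C2 is the carbonyl carbon, and it carries the oxygen, the diazo carbon C9 and the methylene carbon C5. On the right stand dinitrogen, made of N3 and N4, and a ketene in which C5 sits on C9. C9-N4 breaks, C5-C2 breaks and C5-C9 forms. At the end of the chain lies a four-membered carbon ring. The step drawn here, read from left to right, is a Wolff rearrangement.

How should the bonds move? The forecaster reasoned that dinitrogen would be an excellent leaving group and that its departure would lead the motion. It expected C9-N4 to be well stretched at the transition state. It expected C5-C2 to have loosened more modestly at that point. It guessed a length for each of the two bonds. The forecaster concluded that the timing would be uneven but that the transition state would be central over the three bonds that form and break.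

How high should the barrier be? The forecaster argued that the stable diazo unit would have to be broken up. It reasoned that a primary alkyl group would have to bridge two carbons. It inferred a figure for the barrier from these two demands.

Now the calculation, beginning with C5-C2. The optimised structures have C5-C2 measuring 1.52 Å at the reactant end of the path and C5-C2 measuring 1.59 Å at the transition state. The forecast of 1.80 Å for C5-C2 is 0.21 Å longer than the calculated value.

The bond to the departing nitrogen is C9-N4. The computed structures show C9-N4 measuring 1.31 Å at the reactant end of the path and C9-N4 measuring 2.17 Å at the transition state. The forecast of 2.05 Å for C9-N4 is 0.12 Å shorter than the calculated value and counts as a hit.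

What of the new bond? The calculation has C5-C9 measuring 2.23 Å and C5-C9 measuring 1.52 Å at the product end of the path. C5-C9 at the transition state, 2.23 Å, is longer than C5-C2, 1.59 Å.

How far has each bond come, and how does the saddle look as a whole? The bond orders are of Wiberg's kind, in the IAO basis and the charges are IAO charges, at B3LYP-D3(BJ)/def2-SVP. The three bonds that form and break show a C5-C9 bond order of 0.18 at the transition state, a C5-C2 bond order of 0.80 and a C9-N4 bond order of 0.23. Two other bonds belong to the same motion, with a C2-C9 bond order of 1.36 and an N4-N3 bond order of 2.95. The two atoms of the breaking carbon-nitrogen bond carry charges as well. The calculation assigns 0.26 e on N4 at the reactant end of the path and 0.05 e on N4 at the transition state. Beside these stand -0.30 e on C9 at the reactant end of the path and -0.23 e on C9 at the transition state. How much of its change has each bond made? C5-C9 has made 17% of its change in bond order, and C5-C2 has made 18% of its change in bond order. C9-N4 has made 83% of its change in bond order. The three forming and breaking bonds have made 39% of their change in bond order on average. The blind forecast that the transition state would be central does not hold: the transition state is early.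

How high is the climb, then? For the energies, unless something else is named, an energy here is an electronic energy at ωB97M-V/def2-TZVP on geometries from B3LYP-D3(BJ)/def2-SVP in the gas phase, and a barrier is counted from the minimum at the reactant end of the path. The step as a whole comes with a -32.6 kcal/mol reaction energy in electronic energy between the minima at the two ends of the path at ωB97M-V/def2-TZVP//B3LYP-D3(BJ)/def2-SVP in the gas phase. The calculation gives a 33.4 kcal/mol barrier in electronic energy above the minimum at the reactant end of the path at ωB97M-V/def2-TZVP//B3LYP-D3(BJ)/def2-SVP in the gas phase. The blind forecast of 27.0 kcal/mol for the barrier in electronic energy above the minimum at the reactant end of the path at ωB97M-V/def2-TZVP//B3LYP-D3(BJ)/def2-SVP in the gas phase lies 6.4 kcal/mol under the calculated value.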